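Notes to self on the cycloaddition `[CH:4]#[N+:9][NH-:8].C1CC([CH:1]=[CH2:7])C1>>C1CC([C@@H:1]2[CH:4]=[N:9][NH:8][CH2:7]2)C1`.

On seeing the structures, the forecaster thought of a three-atom unit adding across a terminal alkene in a single event. What can be read off the drawing: C4-C1 forms, N8-C7 forms, and the reacting atoms close a ring of five. C1 is the alkene carbon that carries the cyclobutyl ring, and C7 is the methylene end. Partner A is `[CH:4]#[N+:9][NH-:8]`, which bears C4, N8 and N9, and partner B is `[CH2:7]=[CH:1]C1CCC1`, which bears C1 and C7.

How the guesses were reached. The forecaster reasoned that the methylene end would be the more accessible end of the alkene. It therefore expected the nitrogen-carbon contact to be the shorter of the two at the saddle point, and it expected the carbon-carbon contact at the substituted carbon to be the longer. The forecaster argued that the alkyl group should be only a weak donor, so the difference between the two distances should stay small. On the barrier, the forecaster reasoned that the frontier gaps toward a simple alkene should be small, so the electronic cost should be low. It expected the free energy to add to that through lost freedom of motion, and it expected a further cost for bending the three-atom unit out of line. The forecaster judged that forming distances above the product values should put the transition state early.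

Now the computed side, geometry to begin with. For the carbon-carbon contact the optimised saddle point has a C4-C1 distance of 2.31 Å at the transition state, against a C4-C1 distance of 1.52 Å at the product end of the path. The blind forecast of 2.32 Å for C4-C1 at the transition state came out 0.01 Å too long, which counts as a hit. The other contact shows an N8-C7 distance of 2.41 Å, and the ring ends up with an N8-C7 distance of 1.47 Å at the product end of the path. On that nitrogen-carbon length, the blind forecast of 2.20 Å for N8-C7 at the transition state came out 0.21 Å too short. The saddle point carries a single imaginary frequency of 366i cm-1. Within that mode, C4-C1 makes up 65% of the stretching of the two forming bonds in the imaginary mode, and N8-C7 makes up 35% of the stretching of the two forming bonds in the imaginary mode.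

Next question: how far have the bonds come at that geometry? A convention to keep in mind: bond orders are Wiberg bond orders in the IAO basis and charges are IAO charges, at B3LYP-D3(BJ)/def2-SVP. By that measure, the bond order of C4-C1 at the transition state, 0.26, and that of N8-C7, 0.23, are about the same. Among the bonds already present, the calculation has C1-C7 with a bond order of 1.68 at the transition state and C4-N9 with a bond order of 2.12. Averaged over the pair, the two forming bonds have made 25% of their change in bond order on average, with a synchronicity of 0.94 at the transition state. Also worth noting, along the path the bonds change in one stage. Where the saddle point lies on the path: the blind forecast that the transition state would be early holds: the saddle point is early.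

A side note on electron flow between the two molecules. The orbitals say that the gap from the HOMO of partner B to the LUMO of partner A at B3LYP-D3(BJ)/def2-SVP, 6.3 eV, is smaller than the gap from the HOMO of partner A to the LUMO of partner B at B3LYP-D3(BJ)/def2-SVP, 6.8 eV. The fragments end up with a net charge of 0.02 e on partner A at the transition state and a net charge of -0.02 e on partner B at the transition state.

Energies come at the end. For these, what follows is free energy (low modes after Grimme, 1 M) at ωB97M-V/def2-TZVP on geometries from B3LYP-D3(BJ)/def2-SVP in the gas phase wherever nothing else is named, with each barrier counted from the complex of the two partners. Across the whole step the calculation finds a -54.9 kcal/mol reaction energy in free energy (low modes after Grimme, 1 M) between the minima at the two ends of the path at ωB97M-V/def2-TZVP//B3LYP-D3(BJ)/def2-SVP in the gas phase. The climb to the saddle point comes out as a barrier of 14.8 kcal/mol in free energy (low modes after Grimme, 1 M) above the complex of the two partners at ωB97M-V/def2-TZVP//B3LYP-D3(BJ)/def2-SVP in the gas phase. For my calibration file, the blind forecast of 15.0 kcal/mol for the barrier in free energy (low modes after Grimme, 1 M) above the complex of the two partners at ωB97M-V/def2-TZVP//B3LYP-D3(BJ)/def2-SVP in the gas phase came out 0.2 kcal/mol too high, which counts as a hit.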